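`Cl[C:5]#[N+:7][N-:2]c1ccccc1.NC(=O)[CH:9]=[CH2:4]`

Both reactions start from `Cl[C:5]#[N+:7][N-:2]c1ccccc1`, which carries a chlorine on C5 and a phenyl group on N2, with N7 between these two atoms. Both also use a carbon-carbon double bond between C4 and C9, and C4 bears two hydrogens in each case. The new bonds are C5-C4 and N2-C9, C4-C9 drops to a single bond, and C5-N7 drops from a triple to a double bond. The chain of C5, N7 and N2 and the atoms C4 and C9 close a five-membered ring, with the chlorine still on C5 and the phenyl group still on N2. For the carbamoyl member the reaction is drawn as `Cl[C:5]#[N+:7][N-:2]c1ccccc1.NC(=O)[CH:9]=[CH2:4]>>NC(=O)[C@@H:9]1[N:2](c2ccccc2)[N:7]=[C:5](Cl)[CH2:4]1`. The methyl member takes `C[CH:9]=[CH2:4]` in place of `NC(=O)[CH:9]=[CH2:4]`, and all else stays as drawn. The one change is the group on C9: a carbamoyl group joined through its carbonyl carbon, or a methyl group. The group sits directly on an atom that gains a bond, the new N2-C9, and C4, next to C9, gains the other new bond, C5-C4.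

How high is the barrier in each member? How long is each new bond at the transition state, what charge sits on the reacting atoms, and where does the step end? What follows is electronic energy at ωB97M-V/def2-TZVP on geometries from B3LYP-D3(BJ)/def2-SVP in the gas phase wherever nothing else is named, with each barrier counted from the separated molecules. In the calculation, from the methyl member to the carbamoyl member the barrier in electronic energy above the separated molecules at ωB97M-V/def2-TZVP//B3LYP-D3(BJ)/def2-SVP in the gas phase goes down by 3.4 kcal/mol, from 3.4 kcal/mol to 0.0 kcal/mol. Alongside this stands a second comparison of the same two members: the barrier in electronic energy above the separated molecules at B3LYP-D3(BJ)/def2-SVP in the gas phase for the methyl member, -0.7 kcal/mol, is higher than that for the carbamoyl member, -4.4 kcal/mol.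

Charges are IAO charges and bond orders are Wiberg bond orders in the IAO basis, at B3LYP-D3(BJ)/def2-SVP. Turning to the transition states, the transition state is early in both members. The group stands on C9, and the bond to ask about next is N2-C9. How long is it in each member? N2-C9 at the transition state of the methyl member, 2.59 Å, is longer than that bond at the transition state of the carbamoyl member, 2.52 Å. At the other end of the double bond, C5-C4 at the transition state of the methyl member, 2.38 Å, is shorter than that bond at the transition state of the carbamoyl member, 2.45 Å. And the charges on the reacting atoms? At the carbon bearing the group, the charge on C9 at the transition state of the methyl member, -0.10 e, is more positive than that at the transition state of the carbamoyl member, -0.18 e. At the neighbouring carbon, the charge on C4 at the transition state of the methyl member, -0.30 e, is more negative than that at the transition state of the carbamoyl member, -0.27 e. At the nitrogen that meets C9, the charge on N2 at the transition state of the carbamoyl member, -0.15 e, is more positive than that at the transition state of the methyl member, -0.18 e. Where does the step end? As computed, the reaction energy in electronic energy between the separate, relaxed molecules of the two sides at ωB97M-V/def2-TZVP//B3LYP-D3(BJ)/def2-SVP in the gas phase for the carbamoyl member, -78.2 kcal/mol, is lower than that for the methyl member, -77.1 kcal/mol.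

And the N2-C9 distance at the transition state: does it go with the barrier in these two members?

In this pair the lower barrier in electronic energy above the separated molecules at ωB97M-V/def2-TZVP//B3LYP-D3(BJ)/def2-SVP in the gas phase goes with the shorter N2-C9 distance at the transition state.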